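The step is drawn as `C[C:6]#[N+:1][N-:3]/[C:9](C)=[N:8]/Cc1ccccc1>>C[c:6]1[n:1][n:3][c:9](C)[n:8]1Cc1ccccc1`.

As drawn, from left to right, this step is a ring closure of an N-imidoyl nitrile imine to a 4H-1,2,4-triazole.

Which groups sit on or next to the reacting atoms? C6, the carbon at one end of the chain, carries a methyl group. N8, the imine nitrogen at the other end, carries a benzyl group. C9, the imidoyl carbon next to N8, carries another methyl group.

What is the molecule on the left? It is an open chain running through C6, N1, N3, C9 and N8, and its only ring is the benzene ring of the benzyl group. It bears two formal charges, plus on N1 and minus on N3, and its net charge is zero.

What is the molecule on the right? It is an isomer of the reactant with a five-membered ring of two carbons and three nitrogens. It bears no formal charge.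

Which bond is new? C6-N8 forms, joining the two ends of the chain and closing the ring.

Which bonds are gone? No bond is lost outright; the change lies in the bond orders as drawn. In a Kekulé drawing of the product, C6-N1, triple in the reactant, is a double bond. N3-C9 rises to a double bond. C9-N8 drops to a single bond.

The level is B3LYP-D3(BJ)/def2-SVP in the gas phase, for geometries and harmonic frequencies too; the class is one in which one molecule becomes another; the two reaction energies told here are taken between the reactant and the product, each at its lowest located minimum, as the product side's energy less the reactant side's; 298.15 K, every species an ideal gas at 1 atm. For this step the calculation gives a reaction energy of -57.5 kcal/mol in electronic energy and of -51.6 kcal/mol in free energy: its correction is +5.9 kcal/mol. The correction splits into +1.7 kcal/mol from zero-point energy and thermal enthalpy and +4.2 kcal/mol from the entropy term. Across all classes, over 14,077 computed steps in which one molecule becomes another (none larger than 26 non-hydrogen atoms), the median of the corrections is 0.0 kcal/mol and four in five fall between -1.7 kcal/mol and +2.8 kcal/mol; for a step whose class is not counted, that gives: the electronic reaction energy as it stands, margin 2.8 kcal/mol. Counting this class alone, 33 steps give a median correction of +4.6 kcal/mol, four in five between +4.1 kcal/mol and +6.1 kcal/mol; this step lies inside that range. For a further step of the class: add 4.6 kcal/mol to its electronic reaction energy to obtain the one in free energy; margin 1.5 kcal/mol, as far as that range reaches from the median; the two margins come from how far the corrections scatter; the error of the level itself is in neither. This step by the coarser rule: -57.5 kcal/mol unchanged, against -51.6 kcal/mol from the calculation, a gap of 5.9 kcal/mol, outside that rule's margin of 2.8 kcal/mol. The class's rule, worked likewise: -57.5 kcal/mol plus 4.6 kcal/mol gives -52.9 kcal/mol, 1.3 kcal/mol from the computed -51.6 kcal/mol, inside the class's margin of 1.5 kcal/mol; on this step the class's rule is the closer of the two. On the same geometries the more reliable ωB97M-V/def2-TZVP gives this step an electronic reaction energy of -64.5 kcal/mol.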